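Read from the drawn structure `N/[N:2]=[N:9]/C[C:1](=O)[OH:8]`, the reactant is an open chain. An amino group sits on N2, N2 is joined to N9 by a double bond, and N9 carries a methylene group that leads on to the carboxyl carbon C1. C1 bears a carbonyl oxygen and the hydroxyl oxygen O8. In the product `N[N:2]([N:9]1C[C:1]1=O)[OH:8]` the hydroxyl group stands on N2, while N9, the methylene carbon and C1 make up a three-membered ring that keeps the carbonyl group on C1.

The changes can be named from these two drawings. C1-N9 forms and O8-N2 forms, C1-O8 breaks, and N2-N9 drops to a single bond. The hydroxyl group is thus handed from carbon to nitrogen in the same step in which the small ring closes. At the saddle point the reacting atoms C1, O8, N2 and N9 form a ring of four atoms. The saddle point and the minima on both sides of it were optimised at B3LYP-D3(BJ)/def2-SVP in the gas phase; the other levels are single points on those geometries.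

Two questions are open. How high is the barrier for this exchange, and how does the number move when the level is changed? On the convention of the energies, barriers are counted from the minimum at the reactant end of the path; unless something else is named they are given in electronic energy, in the gas phase, at B3LYP-D3(BJ)/def2-SVP.

For the climb to the four-atom ring, the barrier in electronic energy above the minimum at the reactant end of the path in the gas phase, always with the saddle point and the minima on both sides as optimised at B3LYP-D3(BJ)/def2-SVP, comes to 98.7 kcal/mol at B3LYP-D3(BJ)/def2-SVP, 101.8 kcal/mol at M06-2X/def2-TZVP and 99.2 kcal/mol at ωB97M-V/def2-TZVP.

The energy balance of the step is a separate matter. The geometry's own level gives a reaction energy in electronic energy between the minima at the two ends of the path at B3LYP-D3(BJ)/def2-SVP in the gas phase that comes to 82.3 kcal/mol. The next level yields a reaction energy in electronic energy between the minima at the two ends of the path at M06-2X/def2-TZVP//B3LYP-D3(BJ)/def2-SVP in the gas phase that comes to 78.2 kcal/mol. The third level in the series has a reaction energy in electronic energy between the minima at the two ends of the path at ωB97M-V/def2-TZVP//B3LYP-D3(BJ)/def2-SVP in the gas phase that comes to 79.4 kcal/mol.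

There remain the shifts of the barrier, taken in the same order of levels. Set against B3LYP-D3(BJ)/def2-SVP, M06-2X/def2-TZVP//B3LYP-D3(BJ)/def2-SVP raises the barrier, counted from the minimum at the reactant end of the path, by 3.1 kcal/mol, both in electronic energy in the gas phase. Set against B3LYP-D3(BJ)/def2-SVP, ωB97M-V/def2-TZVP//B3LYP-D3(BJ)/def2-SVP moves the barrier, counted from the minimum at the reactant end of the path, by 0.5 kcal/mol, which counts as about the same, both in electronic energy in the gas phase.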